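`C[C:3](=[O:8])[O:9][C@@H:5](c1cccc(C(F)(F)F)c1)[CH3:1]>>C[C:3]([OH:8])=[O:9].FC(F)(F)c1cccc([CH:5]=[CH2:1])c1`

`COC(=O)c1ccc([C@H:5]([CH3:1])[O:9][C:3](C)=[O:8])cc1>>COC(=O)c1ccc([CH:5]=[CH2:1])cc1.C[C:3](=[O:9])[OH:8]`

As drawn, from left to right, either reaction is an ester pyrolysis (syn elimination of an acid from a carboxylic or carbonic ester).

What stays the same in both reactions is the acetate ester and the carbon that carries it. In the 3-(trifluoromethyl)phenyl member and in the 4-(methoxycarbonyl)phenyl member alike, the reactant is a single molecule in which C5 bears a hydrogen, the methyl carbon C1, an aromatic ring and the ester oxygen O9. O9 is joined to the carbonyl carbon C3, and C3 carries the carbonyl oxygen O8 and a methyl group. H1 starts on C1. The bond H1-O8 forms, while H1-C1 and C5-O9 break. C1-C5 rises to a double bond, O9-C3 rises to a double bond, and C3-O8 drops to a single bond. At the transition state, the reacting atoms H1, C1, C5, O9, C3 and O8 form a ring of six atoms.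

The two reactions differ on the aromatic ring. The 3-(trifluoromethyl)phenyl member carries a trifluoromethyl group meta to the ring carbon bonded to C5, and the 4-(methoxycarbonyl)phenyl member carries a methoxycarbonyl group para to that carbon. The ring carbon bonded to C5 is the atom next to the reacting atoms, and either group stands further off, on the ring beyond it. Each reaction gives two molecules: acetic acid, with the former H1 on O8, and a styrene in which C1 and C5 form the vinyl group and the ring keeps its substituent.

Every barrier below is computed at B3LYP-D3(BJ)/def2-SVP in the gas phase; both kinds of energy rest on the geometries computed at B3LYP-D3(BJ)/def2-SVP, and the harmonic frequencies are computed there too; at 1.0 kcal/mol or less a gap counts as too close to call; both members' barriers are counted from the reactant at its lowest located minimum; for the free energies every molecule counts as an ideal gas at 1 atm and 298.15 K.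

In electronic energy, the 3-(trifluoromethyl)phenyl member has a barrier of 44.3 kcal/mol and the 4-(methoxycarbonyl)phenyl member one of 43.9 kcal/mol; the gap, 0.4 kcal/mol, is too close to call.

The barriers in free energy are 41.6 kcal/mol for the 3-(trifluoromethyl)phenyl member and 38.0 kcal/mol for the 4-(methoxycarbonyl)phenyl member, a gap of 3.6 kcal/mol with the 4-(methoxycarbonyl)phenyl member as the lower.

The 3-(trifluoromethyl)phenyl member's barrier moves by -2.7 kcal/mol from electronic energy to free energy, the 4-(methoxycarbonyl)phenyl member's by -5.9 kcal/mol; with its sign, as the 4-(methoxycarbonyl)phenyl member's barrier less the 3-(trifluoromethyl)phenyl member's, the gap reads -0.4 kcal/mol and then -3.6 kcal/mol: a move of 3.2 kcal/mol.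

For the 195 pairs counted in this class, which 216 reactions make up, a gap moves by 0.5 kcal/mol in the median where a barrier moves by 4.7 kcal/mol (sizes alone), and by 1.1 kcal/mol or less in eight pairs of ten; 136 of the pairs have a gap that is called in electronic energy: in free energy the order is kept in 125 of these, turned round in none and too close to call in 11; this pair is one of those counted.

Where a further pair of the class comes in, take the gap in electronic energy as the estimate of the gap in free energy, usually to within 1.1 kcal/mol; a barrier by itself moves by 4.7 kcal/mol in the median, at least twice as far as a gap (0.5 kcal/mol); these numbers leave aside how near the harmonic treatment comes to the truth.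

Worked on this pair: a move of 3.2 kcal/mol, beyond the allowance of 1.1 kcal/mol; and an order that cannot be called in electronic energy is called in free energy: the lower barrier is the 4-(methoxycarbonyl)phenyl member's.

How often such an estimate holds was counted on some computed cases of the class; for further cases it may hold less often.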